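`CCC(C)(C)[C:7]#[CH:5].C[S:9][OH:6]>>CCC(C)(C)[C:7](=[CH2:5])[S@:9](C)=[O:6]`

`CC(C)(C(=O)C(F)(F)F)[C:7]#[CH:5].C[S:9][OH:6]>>CC(C)(C(=O)C(F)(F)F)[C:7](=[CH2:5])[S@:9](C)=[O:6]`

Read from left to right, both reactions drawn here are of one class: each is a syn addition of a sulfenic acid to an alkyne over five centres, giving the vinyl sulfoxide.

The single change between the two structures: the ethyl member carries an ethyl group where the trifluoroacetyl member carries a trifluoroacetyl group, a carbonyl carbon bearing a trifluoromethyl group. Everything else in the drawings is shared. Each alkyne is terminal: C5 holds a hydrogen, and C7 is bonded to a quaternary carbon with two methyl groups and the varied group on it. The varied group therefore stands on no reacting atom; it sits on the carbon neighbouring C7. The partner in both is the same sulfenic acid: a methyl group on S9, S9 bonded to O6, O6 bearing H6. Two bonds form and one breaks, in both members alike. O6-H6 breaks, C5-H6 forms at the terminal alkyne carbon, and C7-S9 forms at the inner one. The C5-C7 triple bond is drawn as a double bond in the product, and so is the S9-O6 single bond. Each product is a vinyl sulfoxide: C5 is a methylene end, and C7 holds the sulfur, with its methyl group and O6 as the sulfoxide oxygen. The varied group is drawn unchanged.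

One set of geometries, from B3LYP-D3(BJ)/def2-SVP, serves both levels; the numbers compared are electronic energies in the gas phase; both members' barriers are counted from the separated molecules; two barriers that lie 1.0 kcal/mol or less apart count as too close to call.

The ethyl member's barrier stands at 13.6 kcal/mol and the trifluoroacetyl member's at 11.1 kcal/mol at M06-2X/def2-TZVP: the trifluoroacetyl member has the lower one, by 2.5 kcal/mol.

The barriers at ωB97M-V/def2-TZVP are 13.0 kcal/mol for the ethyl member and 10.7 kcal/mol for the trifluoroacetyl member; between the two lies a gap of 2.3 kcal/mol, the trifluoroacetyl member being the lower.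

From M06-2X/def2-TZVP to ωB97M-V/def2-TZVP the ethyl member's barrier moves by -0.6 kcal/mol and the trifluoroacetyl member's by -0.4 kcal/mol; the gap, the trifluoroacetyl member's barrier less the ethyl member's, goes from -2.5 kcal/mol to -2.3 kcal/mol: a move of 0.2 kcal/mol.

Across 217 counted pairs of 172 reactions in this class, 0.7 kcal/mol is the median size of a barrier's move and 0.2 kcal/mol that of a gap's; eight of ten gaps move by 0.4 kcal/mol or less; counted over the 104 pairs whose gap is called at M06-2X/def2-TZVP: the same order at ωB97M-V/def2-TZVP in 95, the other order in none, too close to call in 9; this pair is among those counted.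

For a further pair of this class, what the gap is at M06-2X/def2-TZVP serves as the estimate at ωB97M-V/def2-TZVP, and 0.4 kcal/mol is what eight of ten keep within; the barriers themselves move at least twice as far: 0.7 kcal/mol in the median against 0.2 kcal/mol; the 0.4 kcal/mol comes from the spread of the gaps' moves and holds nothing of the error of either level.

Here the gap moves by 0.2 kcal/mol and so lies within the 0.4 kcal/mol that eight of ten keep; the trifluoroacetyl member has the lower barrier at M06-2X/def2-TZVP and at ωB97M-V/def2-TZVP alike: the order holds.

How often such an estimate holds was counted on some computed cases of the class; for further cases it may hold less often.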